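`CC[C:8]1=[CH:1][C@H:5]2[CH2:3][CH2:10][C@@H:9]1[C:11](C#N)=[C:6]2C#N`

Two bonds have to break, C5-C3 and C9-C10, and no bond has to be made between atoms that start unbonded: `CC[C:8]1=[CH:1][C@H:5]2[CH2:3][CH2:10][C@@H:9]1[C:11](C#N)=[C:6]2C#N>>CC[c:8]1[cH:1][cH:5][c:6](C#N)[c:11](C#N)[cH:9]1.[CH2:3]=[CH2:10]`.

As drawn, from left to right, this step is a retro-Diels-Alder loss of an alkene from a bicyclooctadiene to an arene.

The reactant is the bicyclooctadiene, with bridgeheads C5 and C9, each carrying one hydrogen. Three bridges of two carbons join them: C1 and C8, C6 and C11, C3 and C10. C1-C8 and C11-C6 are the two double bonds as drawn. C8 carries the ethyl group and C1 a hydrogen, while C6 and C11 carry one cyano group each. C3 and C10 are the two methylene carbons of the saturated bridge. With C5-C3 and C9-C10 broken, these two carbons leave as ethene, and C10-C3 rises to a double bond. The other six ring carbons, C1, C5, C6, C11, C9 and C8, make up the benzene ring of the arene. C5-C1, C5-C6, C8-C9 and C9-C11 each gain double-bond character, and C1-C8 and C11-C6 become ring bonds of the arene.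

Barriers are told in electronic energy, at B3LYP-D3(BJ)/def2-SVP; as its zero a barrier has the reactant at its lowest located minimum; nothing was optimised in a solvent model: the gas-phase geometries are kept, and the energy in such a model is computed on them as they are. This step has a barrier of 31.3 kcal/mol in the gas phase and one of 30.7 kcal/mol in a conductor-like polarizable continuum model of toluene; that makes a shift of -0.6 kcal/mol. Taking the 158 counted steps of the class together, the shift of the barrier has -0.4 kcal/mol as its median and -0.6 kcal/mol to -0.1 kcal/mol as the span of eight in ten; this step is one of the counted; it lies at the lower edge of that span. For a further step that belongs to this class, the estimate of the barrier in the conductor-like model of toluene is the value in the gas phase less 0.4 kcal/mol, the margin being 0.3 kcal/mol (so far does the span reach from its median); what the margin covers is the shift's spread among the counted steps, not a model's error; the margin of this class is larger than half of its median shift (0.3 kcal/mol against 0.4 kcal/mol): in eight of ten counted steps the barrier shifts the same way, by -0.6 kcal/mol at one end and -0.1 kcal/mol at the other. With this step's own numbers the rule reads 31.3 kcal/mol less 0.4 kcal/mol, or 30.9 kcal/mol; in the conductor-like model of toluene the calculation finds 30.7 kcal/mol, so that 0.2 kcal/mol lies between the two, inside the margin; without the 0.4 kcal/mol of the rule the gap is 0.6 kcal/mol.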